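The starting molecule `C[CH:9]1[CH2:6][C:4](=O)[N:5]1N` is a ring of four atoms: C9, N5, C4 and C6. C9 carries a methyl group and a hydrogen. N5 carries an amino group and sits beside the carbonyl carbon C4. C6 is a methylene group between C4 and C9. The products are `C/C=N\N` and `C=C=O`.

Which bonds must change can be read from the drawings. C9-C6 breaks and N5-C4 breaks, so the ring falls into two pieces. C9-N5 rises to a double bond in one fragment, and C6-C4 rises to a double bond in the other, next to the carbonyl oxygen.

What would one expect from the structures alone? The forecaster reasoned that an evenly shared cleavage of both ring bonds would be disfavoured in a thermal process of four centres. It reasoned that stretching C9-C6 would put positive charge on C9 and negative charge on C6. The forecaster thought that the methyl group and the lone pairs of N5 and of the amino nitrogen would support the positive end, and that the carbonyl oxygen would take up the negative end. Opening the amide bond at the outset should, in the forecaster's view, leave charges with no such support. It therefore expected C9-C6 to change before N5-C4. The path was expected to pass one saddle point but to run in two stages. The forecaster judged that the products would lie high in energy and that the transition state should therefore come late. For the height of the barrier, the forecaster reasoned from the cost of cutting an amide bond and a carbon-carbon bond.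

Two conventions come before the numbers. On energies, unless something else is named, an energy here is an electronic energy at B3LYP-D3(BJ)/def2-SVP in the gas phase, and a barrier is counted from the minimum at the reactant end of the path. On the bonds, the bond orders are of Wiberg's kind, in the IAO basis and the charges are IAO charges.

Where do the two ring bonds stand near the reactant end of the path? In the calculation, at 2% of the stretch of the path in which the bonds change the electronic energy at B3LYP-D3(BJ)/def2-SVP in the gas phase is 15.2 kcal/mol above the minimum at the reactant end of the path, with C9-C6 at 1.64 Å (bond order 0.95), N5-C4 at 1.40 Å (1.08).

Where does the top of the path lie? The transition state comes at 59% of the stretch of the path in which the bonds change. As to its position, the blind forecast that the transition state would be late does not hold: judged by how far the bond changes have come, the transition state is central.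

How do the two breaking bonds compare there? At the transition state, C9-C6 is further along than N5-C4. Along the path, C9-C6 is half changed at 51% of the stretch of the path in which the bonds change, and N5-C4 is half changed at 64% of that stretch. On the sequence: the blind forecast that C9-C6 would change before N5-C4 along the path has the numbers leaning in its favour: they put C9-C6 ahead, though not by enough on every measure for a firm call. The forecast that the path would run in two stages does not hold: along the path the bonds change in one stage.

What remains of the ring near the product end? There the computed path shows that at 99% of the stretch of the path in which the bonds change the electronic energy at B3LYP-D3(BJ)/def2-SVP in the gas phase is 41.5 kcal/mol above the minimum at the reactant end of the path, with C9-C6 at 2.81 Å (bond order 0.01), N5-C4 at 2.26 Å (0.11).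

How high is the top? The path has a barrier in electronic energy above the minimum at the reactant end of the path at B3LYP-D3(BJ)/def2-SVP in the gas phase that comes to 62.7 kcal/mol. A second treatment on the same geometries yields a barrier in electronic energy above the minimum at the reactant end of the path at ωB97M-V/def2-TZVP//B3LYP-D3(BJ)/def2-SVP in the gas phase that comes to 65.1 kcal/mol. Regarding the height, the blind forecast of 44.0 kcal/mol for the barrier in electronic energy above the minimum at the reactant end of the path at B3LYP-D3(BJ)/def2-SVP in the gas phase lies 18.7 kcal/mol under the calculated value.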